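`N([N:4]=[O:2])[NH2:1]`

Four atoms make up the ring in which the bonds change at the saddle point: N1, H1, O2 and N4. The step is `N([N:4]=[O:2])[NH2:1]>>[nH]1[n:4]([OH:2])[nH:1]1`. In the reactant `[NH2:1]N[N:4]=[O:2]` a chain of three nitrogen atoms ends on one side in an amino group, whose nitrogen is N1 and one of whose hydrogens is H1, and on the other side in the nitroso group made of N4 and O2. N1 and N4 are both bonded to the unlabelled middle nitrogen. In the product `[OH:2][n:4]1[nH][nH:1]1` the three nitrogen atoms form a ring, and N4 carries a hydroxyl group.

Reading the two structures against each other gives the changes. N1-H1 breaks. O2-H1 forms. N1-N4 forms and closes the ring of three nitrogen atoms in the product. N4-O2, drawn double in the reactant, drops to a single bond. The hydrogen thus passes from the amino nitrogen to the nitroso oxygen in the same step in which the chain is closed.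

The saddle point and the minima on both sides of it were optimised at B3LYP-D3(BJ)/def2-SVP in the gas phase. The other two levels considered are single points on those structures. Two questions are open. By how much does the barrier of this one step move when the level is changed? And how high is it at each level?

A convention is needed at this stage: barriers are counted from the minimum at the reactant end of the path; unless something else is named they are given in electronic energy, in the gas phase, at B3LYP-D3(BJ)/def2-SVP.

The shifts are taken in turn, with the geometry's own level as the starting point. According to the calculation, going from B3LYP-D3(BJ)/def2-SVP to M06-2X/def2-TZVP//B3LYP-D3(BJ)/def2-SVP, in electronic energy in the gas phase, lowers the barrier, counted from the minimum at the reactant end of the path, by 6.1 kcal/mol. For the remaining level the calculation finds that going from B3LYP-D3(BJ)/def2-SVP to ωB97M-V/def2-TZVP//B3LYP-D3(BJ)/def2-SVP, in electronic energy in the gas phase, lowers the barrier, counted from the minimum at the reactant end of the path, by 5.6 kcal/mol.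

These statements concern this saddle point and these three levels alone, and they carry no judgement among the levels. The barriers themselves come in the same order of levels. The calculation gives that, keeping the structures of the saddle point and of the minima on both sides as B3LYP-D3(BJ)/def2-SVP gave them, the barrier in electronic energy above the minimum at the reactant end of the path in the gas phase is 80.4 kcal/mol at B3LYP-D3(BJ)/def2-SVP, 74.3 kcal/mol at M06-2X/def2-TZVP and 74.8 kcal/mol at ωB97M-V/def2-TZVP.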